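The question is how high the barrier of the step `FC(F)(F)O[C:1]1=[CH:9][CH2:3]S[CH2:5]1>>FC(F)(F)O[c:1]1[cH:9][cH:3]s[cH:5]1.[H][H]` lies, how long its changing bonds are at the transition state, and where that transition state stands on the path. The forecaster could see the structures, the bonds that change, the level and the medium; it could see no number of the calculation. In the reactant `FC(F)(F)O[C:1]1=[CH:9][CH2:3]S[CH2:5]1` the five-membered ring runs from C1 through C9, C3 and the sulfur atom to C5, with a double bond between C1 and C9 and the trifluoromethoxy group on C1. H3 sits on C3 and H5 sits on C5, so both leaving hydrogens stand on carbons bound to sulfur. H3-C3 and C5-H5 break, and H3-H5 forms. As drawn, from left to right, this step is a loss of dihydrogen from a five-membered ring (a 1,4-elimination across the ring).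

The forecaster reasoned that reaching the thiophene ring would be the driving force and would make the step run downhill. It expected both hydrogens to leave through a single cyclic transition state. The forecaster argued that H3-C3 and C5-H5 would have to stretch considerably before the new bond could pay much back. It reasoned that the sulfur atom should lower the cost somewhat through its polarizable lone pairs. The forecaster thought that the trifluoromethoxy group on C1 should almost cancel that help. The forecaster pictured C5-H5 as strongly stretched at the transition state. It reasoned that H3-H5 would already be short at that point because hydrogens should bond readily within reach. The forecaster judged that a downhill step set against such stretched bonds would put the transition state at the centre of the path.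

The calculation locates a saddle point with a single imaginary frequency of 1526i cm-1, and the path runs in one stage. Take the bond from C5 to H5, which must break. The optimised geometries have C5-H5 at 1.10 Å at the reactant end of the path and C5-H5 at 1.54 Å at the transition state. The forecast of 1.48 Å for C5-H5 is 0.06 Å shorter than the calculated value and counts as a hit. On the other side of the sulfur atom the geometries give H3-C3 at 1.10 Å at the reactant end of the path and H3-C3 at 1.54 Å at the transition state. H3-C3 at the transition state, 1.54 Å, and C5-H5, 1.54 Å, are about the same. The new bond between the two hydrogens stands as H3-H5 at 1.03 Å at the transition state. The forecast of 1.02 Å for H3-H5 is 0.01 Å shorter than the calculated value and counts as a hit. The path ends with H3-H5 at 0.76 Å at the product end of the path.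

Lengths alone leave open how far the electrons have moved. Bond orders are Wiberg bond orders in the IAO basis and charges are IAO charges, at B3LYP-D3(BJ)/def2-SVP. The three bonds that form or break stand as H3-H5 with a bond order of 0.45 at the transition state, H3-C3 with a bond order of 0.45 and C5-H5 with a bond order of 0.44. Around the ring the computed values are C3-C9 with a bond order of 1.28, C1-C5 with a bond order of 1.24 and C9-C1 with a bond order of 1.55. The two departing hydrogens start out as H3 with a charge of 0.15 e at the reactant end of the path and H5 with a charge of 0.15 e. They arrive at the saddle point as H3 with a charge of 0.01 e at the transition state and H5 with a charge of 0.02 e. C5-H5 and H3-C3 are about equally far along at the transition state, and along the path C5-H5 and H3-C3 change together. Across the whole set of changes, the three forming and breaking bonds have made 50% of their change in bond order on average at the transition state. The blind forecast that the transition state would be central holds: the transition state is central.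

The height of the barrier remains. Here the level is PBE0-D3(BJ)/def2-SVP//B3LYP-D3(BJ)/def2-SVP in the gas phase, energies are told in electronic energy and a barrier is measured from the minimum at the reactant end of the path, save where something else is named. The climb comes out as a 61.4 kcal/mol barrier above the minimum at the reactant end of the path, in electronic energy at PBE0-D3(BJ)/def2-SVP//B3LYP-D3(BJ)/def2-SVP in the gas phase. The blind forecast of 42.0 kcal/mol for the barrier in electronic energy above the minimum at the reactant end of the path at PBE0-D3(BJ)/def2-SVP//B3LYP-D3(BJ)/def2-SVP in the gas phase lies 19.4 kcal/mol under the calculated value.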